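In `C[C:1]1=[C:5](Cc2ccccc2)[C:3](=O)[C:9](=[O:6])[N:4]1C>>C/[C:1]([C:5](Cc1ccccc1)=[C:3]=O)=[N:4]\C.[C-:9]#[O+:6]` the bonds that have to be broken are N4-C9 and C9-C3, and no pair of atoms unbonded on the left becomes bonded on the right. The step drawn here, read from left to right, is a loss of carbon monoxide from a pyrrole-2,3-dione to an imidoylketene. The reactant `C[C:1]1=[C:5](Cc2ccccc2)[C:3](=O)[C:9](=[O:6])[N:4]1C` holds a five-membered ring of N4, C1, C5, C3 and C9. N4 bears a methyl group and is bonded to C1 and C9 in the ring. C1 bears a second methyl group and is joined to C5 by the one carbon-carbon double bond of the ring. C5 bears the benzyl group. C3 and C9 are adjacent carbonyl carbons: C3 is the ketone carbon, with an unlabelled oxygen, and C9 is the amide carbon, with O6. C9 is the one ring atom that leaves, and O6 goes with it. Breaking N4-C9 and C9-C3 opens the ring at two places and releases `[C-:9]#[O+:6]`, in which C9 and O6 are joined by a triple bond, with a formal negative charge on C9 and a formal positive charge on O6. The other product, `C/[N:4]=[C:1](\C)[C:5](=[C:3]=O)Cc1ccccc1`, has an open chain running from N4 through C1 and C5 to C3. N4-C1 rises to a double bond, which makes N4 an imine nitrogen that still bears its methyl group. C5-C1 drops to a single bond. C3-C5 rises to a double bond, and C3 is now the central carbon of the ketene, doubly bonded to C5 and to its oxygen. No hydrogen atom changes its place. On geometries from B3LYP-D3(BJ)/def2-SVP throughout: electronic energies in the gas phase, with barriers from the reactant at its lowest located minimum. 51.8 kcal/mol at B3LYP/def2-SVP, 50.8 kcal/mol at B3LYP-D3(BJ)/def2-SVP: this step's barrier moves by -1.0 kcal/mol between the two. Of its class 84 steps are computed alike: for them that move has a median of -0.5 kcal/mol, and eight of ten lie between -1.0 kcal/mol and -0.1 kcal/mol: this step lies at the lower edge of that span. A small median move, -0.5 kcal/mol: on a next step of this class computed alike allow for 0.5 kcal/mol around the barrier at B3LYP/def2-SVP with the median added: so near the sum came to the barrier at B3LYP-D3(BJ)/def2-SVP in eight of ten or more of these steps. Held against this step: the sum, 51.3 kcal/mol, lies 0.5 kcal/mol from the barrier at B3LYP-D3(BJ)/def2-SVP, 50.8 kcal/mol: inside the allowance.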